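Student: In `CC(C)=[CH:4][CH2:5][C:8](N)=[O:7]>>CC(C)=[CH:4][O:7][C:8](N)=[CH2:5]`, where along the path does the transition state lie, and how high is it?

Let us start with what the drawings show. The reactant is `CC(C)=[CH:4][CH2:5][C:8](N)=[O:7]` and the product is `[CH2:5]=[C:8](N)[O:7][CH:4]=C(C)C`. C4 is an alkene carbon. Its double-bond partner carries two methyl groups. C5 is a methylene carbon between C4 and C8. C8 bears an amino group and is doubly bonded to O7. In the product C4 sits on O7, and C5 has become a terminal methylene carbon doubly bonded to C8. The list of changes is short. C4-O7 forms. C4-C5 breaks. C8-C5 rises to a double bond. C8-O7 drops to a single bond. The reacting atoms C4, C5, C8 and O7 close a ring of four atoms at the transition state. No hydrogen moves and no second molecule takes part.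

What would one say from the structures alone? The forecaster reasoned that a carbon group would have to migrate across a four-membered arrangement with no help from a catalyst or a proton transfer. It thought the two methyl groups near C4 and the amino group on C8 would ease the shift somewhat, but it expected the cost of cutting a strong single bond between two carbons to remain. On the position, the forecaster judged that the amide would be the more stable side, so the transition state should look like the product. It inferred that C4-C5 would be essentially gone by the time C4-O7 was made, so that the breaking would come first. The forecaster argued that both changes would be coupled through the same ring, so the path should show one event and no intermediate.

Now we walk along the computed path. Two conventions come first: barriers are counted from the minimum at the reactant end of the path; unless something else is named they are given in electronic energy, in the gas phase, at B3LYP-D3(BJ)/def2-SVP. Also, the bond orders are of Wiberg's kind, in the IAO basis.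

Look at the two bonds on C4 at a point on the climb: at 23% of the stretch of the path in which the bonds change the electronic energy at B3LYP-D3(BJ)/def2-SVP in the gas phase is 61.7 kcal/mol above the minimum at the reactant end of the path, with C4-O7 at 1.97 Å (bond order 0.15), C4-C5 at 1.81 Å (0.90).

Next, keep your eye on the same pair of distances and ask where the top is. The calculation places there a barrier in electronic energy above the minimum at the reactant end of the path at B3LYP-D3(BJ)/def2-SVP in the gas phase that comes to 86.2 kcal/mol. A single-point check on the same geometry yields a barrier in electronic energy above the minimum at the reactant end of the path at ωB97M-V/def2-TZVP//B3LYP-D3(BJ)/def2-SVP in the gas phase that comes to 87.8 kcal/mol. On the height, the blind forecast of 50.0 kcal/mol for the barrier in electronic energy above the minimum at the reactant end of the path at B3LYP-D3(BJ)/def2-SVP in the gas phase came out 36.2 kcal/mol too low.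

As for the location of that top, the transition state lies at 53% of the stretch of the path in which the bonds change. The blind forecast that the transition state would be late does not hold: judged by how far the bond changes have come, the transition state is central.

Which of the two bonds on C4 moves ahead of the other? C4-O7 reaches half of its change at 51% of the stretch of the path in which the bonds change, and C4-C5 reaches half of its change at 53% of that stretch. Now the sequence: the blind forecast that C4-C5 would change before C4-O7 along the path stays open: the calculation does not settle it.

Beyond the top, see where C4 stands relative to O7 and C5 near the product end: at 99% of the stretch of the path in which the bonds change the electronic energy at B3LYP-D3(BJ)/def2-SVP in the gas phase is 51.3 kcal/mol above the minimum at the reactant end of the path, with C4-O7 at 1.44 Å (bond order 0.94), C4-C5 at 2.39 Å (0.05).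

That leaves the overall form of the path. The blind forecast that the path would run in one stage holds: the path runs in one stage.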